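From the drawing: the diene is `Cl[C:5]1=[CH:9]C[CH:2]=[CH:1]1`, a five-membered ring with chlorine on C5, and its two ends are C2 and C9. The carbonyl partner is `C1CC([CH:6]=[O:8])C1` in one member and `FC(F)[CH:6]=[O:8]` in the other. C6 is the carbonyl carbon and O8 its oxygen. C6 carries a cyclobutyl group in one partner and a difluoromethyl group in the other. The cyclobutyl member runs `Cl[C:5]1=[CH:9]C[CH:2]=[CH:1]1.C1CC([CH:6]=[O:8])C1>>Cl[C:5]1=[CH:1][C@@H:2]2C[C@H:9]1[O:8][C@H:6]2C1CCC1`, and the difluoromethyl member runs `Cl[C:5]1=[CH:9]C[CH:2]=[CH:1]1.FC(F)[CH:6]=[O:8]>>FC(F)[C@@H:6]1[C@@H:2]2C[C@@H:9]([C:5](Cl)=[CH:1]2)[O:8]1`. Two bonds form, C2-C6 and C9-O8, while C6-O8, C1-C2 and C5-C9 drop to single bonds and C1-C5 rises to a double bond. The group that changes stands directly on an atom that takes a new bond.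

The forecaster reasoned that the diene would supply the occupied orbital and the carbonyl the empty one. It reasoned that a lower empty orbital on the carbonyl should bring the barrier down. The forecaster thought the cyclobutyl group would raise that orbital. The forecaster expected the two fluorines to pull density from the carbonyl and lower it. It judged the difluoromethyl group to be the smaller of the two. Both factors should point the same way. The forecaster expected the difluoromethyl member to have the lower barrier, and it guessed a size for the gap.

Unless the sentence names something else, read every energy as electronic energy at ωB97M-V/def2-TZVP on geometries from B3LYP-D3(BJ)/def2-SVP in the gas phase and every barrier as measured from the separated molecules. Each member's transition state is the exo one; the endo paths are not compared here. On the direction of the effect, the blind forecast that the difluoromethyl member would have the lower barrier holds: the barrier in electronic energy above the separated molecules at ωB97M-V/def2-TZVP//B3LYP-D3(BJ)/def2-SVP in the gas phase for the difluoromethyl member, 16.3 kcal/mol, is lower than that for the cyclobutyl member, 22.3 kcal/mol. The blind forecast of 4.0 kcal/mol for the gap by which the difluoromethyl member would lie below the other, both barriers taken in electronic energy above the separated molecules at ωB97M-V/def2-TZVP//B3LYP-D3(BJ)/def2-SVP in the gas phase, came out 2.0 kcal/mol too small, which counts as a hit. Written out member against member, the barrier in electronic energy above the separated molecules at ωB97M-V/def2-TZVP//B3LYP-D3(BJ)/def2-SVP in the gas phase of the cyclobutyl member lies 6.0 kcal/mol above that of the difluoromethyl member.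

Now the saddle points, one bond at a time. The bond orders are of Wiberg's kind, in the IAO basis and the charges are IAO charges, at B3LYP-D3(BJ)/def2-SVP. The group sits on C6. The bond to ask about next is C2-C6. The two members are about the same in the C2-C6 distance, the charge on C2, the charge on C9 and the charge on O8, all at the transition state. The other forming bond is C9-O8. C9-O8 at the transition state of the cyclobutyl member, 2.05 Å, is shorter than that bond at the transition state of the difluoromethyl member, 2.16 Å. Looking inside one member, the optimised structure has lengths of 1.95 Å for C2-C6 and 2.16 Å for C9-O8 at the transition state of the difluoromethyl member, and at the transition state of the difluoromethyl member, C9-O8 is less advanced than C2-C6. The other member's optimised structure has lengths of 1.98 Å for C2-C6 and 2.05 Å for C9-O8 at the transition state of the cyclobutyl member.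

Now the atom carrying the group: the charge on C6 at the transition state of the difluoromethyl member, 0.12 e, is more negative than that at the transition state of the cyclobutyl member, 0.15 e. The transition state is central in both members.

Where the step ends: the reaction energy in electronic energy between the separate, relaxed molecules of the two sides at ωB97M-V/def2-TZVP//B3LYP-D3(BJ)/def2-SVP in the gas phase for the difluoromethyl member, -18.2 kcal/mol, is lower than that for the cyclobutyl member, -11.6 kcal/mol. For a second look at the two barriers, the barrier in electronic energy above the separated molecules at B3LYP-D3(BJ)/def2-SVP in the gas phase for the difluoromethyl member, 10.9 kcal/mol, is lower than that for the cyclobutyl member, 19.0 kcal/mol.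

Which distance at the transition state goes with the barrier in this pair?

In this pair the lower barrier in electronic energy above the separated molecules at ωB97M-V/def2-TZVP//B3LYP-D3(BJ)/def2-SVP in the gas phase goes with the longer C9-O8 distance at the transition state.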